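`c1(-c2ccc3n(C)ccc3c2)nc2ccc[n:6]c2n1C1CCCC1.C([CH2:3][Br:9])=C`

Bonds to track, N6-C3 and C3-Br9, in this reaction as drawn: `c1(-c2ccc3n(C)ccc3c2)nc2ccc[n:6]c2n1C1CCCC1.C([CH2:3][Br:9])=C>>n1c2c(n(c1-c1ccc3c(ccn3C)c1)C1CCCC1)[n+:6](ccc2)[CH2:3]C=C.[Br-:9]`. N6-C3 forms and C3-Br9 breaks. What happens here is a substitution of halide by the ring nitrogen of a pyridine-type ring.

N6 is a ring nitrogen with no substituent, in a six-membered ring; the ring carbon next to it is bonded to the nitrogen that carries the cyclopentyl group. C3 is a methylene carbon bonded to Br9 and to the vinyl group. In the product N6 carries a formal positive charge, and Br9 is a bromide anion.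

Questions for my later self: how long are N6-C3 and C3-Br9 at the transition state, how do the three atoms line up there, how far has each bond changed, which partner gives electrons, and how high is the barrier?

Geometry comes first. The allyl bromide comes in with C3-Br9 at 1.96 Å at the reactant end. Against that stands N6-C3 at 1.94 Å and C3-Br9 at 2.61 Å in the transition structure, with an angle N6-C3-Br9 of 165° at the transition state. The new bond then shows an N6-C3 distance of 1.47 Å at the end of the path.

Bond orders next, and a note on terms: the charges and the Wiberg bond orders were computed with GFN2-xTB. The computation yields a bond order of 0.38 for N6-C3 in the transition structure and a bond order of 0.42 for C3-Br9.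

Which partner gives electrons? The substrate has given up charge at the saddle point, and the allyl bromide has taken up charge at the saddle point.

Now the height of the step. As a convention for these notes, the zero is the separated molecules, with gas-phase electronic energy, unless said otherwise. A neural network potential named OrbMol v2 provided energies and structures. For this step the calculation gives a barrier of 28.8 kcal/mol. A single starting conformer stands behind the barrier. The potential approximates ωB97M-V in def2-TZVPD.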